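`COC[C:3](=[CH2:4])[CH2:8][O:5][C:2](SC)=[S:9]>>COC[C:3]([CH2:4][S:9][C:2](SC)=[O:5])=[CH2:8]`

`CO[C:3](=[CH2:4])[CH2:8][O:5][C:2](SC)=[S:9]>>CO[C:3]([CH2:4][S:9][C:2](SC)=[O:5])=[CH2:8]`

The two reactions drawn here belong to one class: read from left to right, each is a [3,3] rearrangement of an O-allylic thiono compound to the S-allylic thiolo compound, drawn as one step.

The single change between the two structures stands on C3: the methoxymethyl member carries a methoxymethyl group there, and the methoxy member a methoxy group, whose oxygen is bonded directly to C3. The rest of the two reactants is identical. In each, C3 is joined by a double bond to the methylene carbon C4 and by a single bond to the methylene carbon C8; C8 bears O5, and O5 is bonded to C2, which carries the thione sulfur S9 and a methylthio group. In both reactions S9-C4 forms and O5-C8 breaks. In the same step C2-O5 rises to a double bond, S9-C2 drops to a single bond, C8-C3 rises to a double bond and C3-C4 drops to a single bond. The varied group stands on an atom that neither gains nor loses a bond to a new partner, next to C4, which gains one, and next to C8, which loses one. Each product has C4 bonded to S9, and C2 is a carbonyl carbon bearing O5, S9 and the methylthio group; C8 is a terminal methylene carbon double-bonded to C3, and C3 carries the varied group.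

Both levels use one set of geometries, optimised at B3LYP-D3(BJ)/def2-SVP; which barrier is the lower is said only for gaps over 1.0 kcal/mol; both members' barriers are counted from the reactant at its lowest located minimum; every barrier below is an electronic energy in the gas phase. The members are compared by their boat transition states, and the chair ones are left out. At B3LYP/def2-SVP the calculation gives 26.9 kcal/mol for the methoxymethyl member and 30.4 kcal/mol for the methoxy member, a gap of 3.5 kcal/mol with the methoxymethyl member as the lower. The barriers at B3LYP-D3(BJ)/def2-SVP are 26.7 kcal/mol for the methoxymethyl member and 26.3 kcal/mol for the methoxy member: 0.4 kcal/mol apart, and so too close to call. The change from B3LYP/def2-SVP to B3LYP-D3(BJ)/def2-SVP moves the methoxymethyl member's barrier by -0.2 kcal/mol and the methoxy member's by -4.1 kcal/mol: the gap (the methoxy member's barrier less the methoxymethyl member's) goes from +3.5 kcal/mol to -0.4 kcal/mol and so moves by 3.9 kcal/mol. Among 155 counted pairs that 135 reactions of the class form, the median size of a barrier's move is 2.6 kcal/mol, that of a gap's move 0.8 kcal/mol; 1.6 kcal/mol or less is the move of eight gaps in ten; the order that is called at B3LYP/def2-SVP, in 87 pairs, stands at B3LYP-D3(BJ)/def2-SVP in 59, is turned round in 3 and is too close to call in 25; this pair is one of those counted. For a further pair of this class, what the gap is at B3LYP/def2-SVP serves as the estimate at B3LYP-D3(BJ)/def2-SVP, and eight of ten stay within 1.6 kcal/mol of that; the barriers themselves move at least twice as far: 2.6 kcal/mol in the median against 0.8 kcal/mol; what is counted is what the change of level does to a pair's gap, not the error of either level. For this pair the gap's move is 3.9 kcal/mol: beyond the 1.6 kcal/mol that covers eight cases of ten; the pair's order, called at B3LYP/def2-SVP, comes too close to call at B3LYP-D3(BJ)/def2-SVP.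

How often such an estimate holds was counted on some computed cases of the class; for further cases it may hold less often.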